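Question: how far along its path does the saddle point of this step lie, how does that go with the reaction energy, and where does the step stand among the steps of its class?

Read off the drawing, `C/[N:2]=[N+:4](\C)[N-:9]C(=O)C(F)F.FC(F)(F)[C:3]#[CH:6]>>C[N:2]1[N:4](C)[N:9](C(=O)C(F)F)[CH:6]=[C:3]1C(F)(F)F`, a methyl group sits on N2, a second methyl group sits on N4 and an acyl group sits on N9, while on the alkyne a trifluoromethyl group sits on C3 and a hydrogen on C6. As drawn, from left to right, this step is a 1,3-dipolar cycloaddition of an azimine to an alkyne.

The azimine `C/[N:2]=[N+:4](\C)[N-:9]C(=O)C(F)F` is an open chain of three nitrogen atoms, N2, N4 and N9. N2 is joined to N4 by a double bond and N4 to N9 by a single bond. N4 carries the formal positive charge and N9 the formal negative charge. The acyl group on N9 is a carbonyl group whose carbon is bonded to N9 and to a difluoromethyl group. The alkyne `FC(F)(F)[C:3]#[CH:6]` has its triple bond between C3 and C6. C3 is bonded to the carbon of the trifluoromethyl group, and C6 is the end of the alkyne, with its hydrogen.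

The two ends of the nitrogen chain meet the two ends of the triple bond. N2-C3 forms, and this new bond joins the methyl-bearing nitrogen to the carbon that bears the trifluoromethyl group. N9-C6 forms, and this new bond joins the acylated nitrogen to the carbon that bears the hydrogen. In the same step N2-N4 drops to a single bond, and C3-C6, a triple bond in the alkyne, is drawn as a double bond in the product. N4-N9 is drawn as a single bond on both sides. At the saddle point the reacting atoms N2, N4, N9, C6 and C3 form a ring of five atoms.

The product `C[N:2]1[N:4](C)[N:9](C(=O)C(F)F)[CH:6]=[C:3]1C(F)(F)F` is a closed ring that runs from N2 through N4, N9, C6 and C3 back to N2. It is drawn with no formal charges. Each nitrogen keeps its group, methyl on N2 and N4 and acyl on N9, and the ring double bond lies between C3, with the trifluoromethyl group, and C6, with the hydrogen.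

A bond's progress is the share made of its change in Wiberg bond order from end to end of the path; the energies, electronic, in the gas phase, at B3LYP-D3(BJ)/def2-SVP, count from the complex of the two partners. 12.4 kcal/mol up to the saddle point, -53.7 kcal/mol from end to end of the path. The saddle point in numbers: N2-C3 2.18 Å (bond order 0.31) and N9-C6 2.11 Å (bond order 0.33). There the two forming bonds have come 30% of their way on the mean; in its class, 158 steps computed alike, the median is 30% and eight of ten lie between 28% and 32%: this step lies inside that span. These steps split at their median reaction energy, -51.5 kcal/mol: the more downhill half has its saddle points at a median of 29%, the other half at 30%: within a point of each other: in this class the two halves do not part; this step is of the more downhill half. Taken class by class, 87 classes computed alike: the classes' saddle points lie at a median of 27% in the third with the most downhill median reaction energies (-107.9 kcal/mol to -31.5 kcal/mol), 39% in the middle third, 51% in the third at the uphill end (-9.5 kcal/mol to +39.7 kcal/mol); this step's class, at -51.5 kcal/mol, belongs to the first third; for related steps textbooks know this direction, the more downhill the earlier the saddle point, as the Hammond postulate. Eight of ten or more of the steps of this step's class keep within 2 points of its median; allow for as much on a next step of the class.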